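Notes on this pair: `COC[C:9]1=[CH:5][O:3][C:2]1(C)C>>COC[C:9]([CH:5]=[O:3])=[C:2](C)C` and `CCC(=O)[C:9]1=[CH:5][O:3][C:2]1(C)C>>CCC(=O)[C:9]([CH:5]=[O:3])=[C:2](C)C`.

Taken from left to right as drawn, the one reaction is a four-electron ring opening of a 2H-oxete and so is the other.

Same core in the methoxymethyl member and the propanoyl member: each left-hand side is a four-membered ring of one oxygen and three carbons, and each right-hand side is an open chain. Going round the ring on the left: O3 is bonded to C2 and C5, C5 carries one hydrogen and has a double bond to C9, and C9 is bonded to C2, which bears two methyl groups. On the right, C5 is an aldehyde carbon, double-bonded to O3 and attached to C9, and C9 is double-bonded to C2. The changes are the same in both members: O3-C2 breaks, O3-C5 rises to a double bond, C9-C2 rises to a double bond, and C5-C9 drops to a single bond. The one group that is changed is the group on C9: methoxymethyl in the methoxymethyl member, propanoyl in the propanoyl member. On each side of each reaction it sits directly on C9, an atom whose bonds change, attached through its methylene carbon in the methoxymethyl member and through its carbonyl carbon in the propanoyl member.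

Two reaction energies within 1.0 kcal/mol of each other are too close to call; otherwise the more negative one is named as the lower; a reaction energy is, for both members, the difference between the reactant and the product, each at its lowest located minimum, left-hand side subtracted from right-hand side; the four reaction energies are electronic energies, computed at B3LYP-D3(BJ)/def2-SVP; the structures of reactants and products were optimised once, in the gas phase, and both media use them.

Taken in the gas phase, the reaction energy is -23.8 kcal/mol in the methoxymethyl member's case and -16.0 kcal/mol in the propanoyl member's: a difference of 7.8 kcal/mol, and the methoxymethyl member lies lower.

In a conductor-like polarizable continuum model of acetonitrile the methoxymethyl member shows a reaction energy of -25.2 kcal/mol, the propanoyl member one of -17.0 kcal/mol; the two differ by 8.2 kcal/mol, with the methoxymethyl member the lower.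

Run the propanoyl member's reaction forwards and the methoxymethyl member's backwards, on paper: the energy of that exchange is the propanoyl member's reaction energy less the methoxymethyl member's.

From the gas phase to the conductor-like model of acetonitrile, -1.4 kcal/mol is the shift of the methoxymethyl member's reaction energy and -1.0 kcal/mol that of the propanoyl member's: the difference goes from +7.8 kcal/mol to +8.2 kcal/mol, a change of 0.4 kcal/mol.

From 264 reactions of this class 368 pairs were formed and counted: one reaction energy shifts by 1.0 kcal/mol and a pair's difference by 0.6 kcal/mol (median sizes); in eight pairs out of ten the difference changes by 1.1 kcal/mol at most; for the 303 pairs that can be ranked in the gas phase, the ranking in the conductor-like model of acetonitrile is the same in 289, reversed in none and too close to call in 14; this pair is part of that count.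

For one more pair from the class, take the difference as it stands in the gas phase and use that value in the conductor-like model of acetonitrile: eight pairs out of ten stay within 1.1 kcal/mol; of the 303 ranked pairs the ranking survives in 289; one reaction energy alone shifts by 1.0 kcal/mol in the median, more than the 0.6 kcal/mol of a difference but short of double; what is measured is the change of medium, not the error of the continuum model.

In this pair the difference changes by 0.4 kcal/mol, within the rule's 1.1 kcal/mol; in the gas phase as in the conductor-like model of acetonitrile, the lower reaction energy belongs to the methoxymethyl member.

How often such an estimate holds was counted on some computed cases of the class; for further cases it may hold less often.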